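`C[Si](C)(C)[C@H:4]1[C:5](=O)[CH:6]=[C:7]1Br`

Question: how does the group on C7 change the barrier to opening a four-membered cyclobutenone into a vinylketene, and which other quantity moves with that barrier?

Every member carries the same trimethylsilyl group and one hydrogen on C4, a ring carbon bonded to the carbonyl carbon C5 and to C7. C6 bears one hydrogen and links C5 to C7, and the ring double bond joins C6 to C7. The group that varies stands on C7. That carbon is bonded directly to C4, one of the two atoms of the bond that breaks, and it is no end of that bond itself.

For the bromo member the whole step is `C[Si](C)(C)[C@H:4]1[C:5](=O)[CH:6]=[C:7]1Br>>C[Si](C)(C)/[CH:4]=[C:7](\Br)[CH:6]=[C:5]=O`. One bond breaks, C5-C4, and the ring opens. C5-C6 rises to a double bond, which gives the ketene. C7-C4 rises to a double bond as well, and C6-C7 drops to a single bond. No bond forms between atoms that were apart in the ring, and the same four changes apply to all five members.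

What differs is the group on C7, and three kinds appear as drawn. In the fluoro member `C[Si](C)(C)[C@@H:4]1[C:5](=O)[CH:6]=[C:7]1F` and the bromo member `C[Si](C)(C)[C@H:4]1[C:5](=O)[CH:6]=[C:7]1Br`, a single halogen atom stands on C7. In the difluoromethyl member `C[Si](C)(C)[C@@H:4]1[C:5](=O)[CH:6]=[C:7]1C(F)F`, a saturated carbon stands on C7, bearing two fluorine atoms and one hydrogen. In the methoxycarbonyl member `COC(=O)[C:7]1=[CH:6][C:5](=O)[C@H:4]1[Si](C)(C)C` and the acetyl member `CC(=O)[C:7]1=[CH:6][C:5](=O)[C@@H:4]1[Si](C)(C)C`, a carbonyl carbon stands on C7. That places a further carbonyl group next to the ring double bond. It ends in a methoxy group in the one member and in a methyl group in the other.

The forecaster pictured a conjugated system developing at the transition state from C4 through C7 and C6 into the forming ketene. It reasoned that a lone-pair donor on C7 would lower the barrier by feeding electron density into that system. It reasoned too that a conjugating acceptor would hold the electrons back and would gain less on opening. The forecaster judged that fluorine would be the strongest lone-pair donor and would give the lowest barrier, and that bromine would donate more weakly and come next. The forecaster expected that the difluoromethyl group would stand in the middle, with inductive withdrawal and no conjugation to tie up the reactant. The ester and acetyl groups should both stabilize the closed reactant by conjugation, and both should give the highest barriers. The forecaster argued that a ketone carbonyl would be a stronger acceptor than an ester carbonyl, and that the acetyl member would stand at the top with the methoxycarbonyl member just below it.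

For what comes now, energies are given in electronic energy at ωB97M-V/def2-TZVP//B3LYP-D3(BJ)/def2-SVP in the gas phase, unless something else is named, and a barrier is counted from the reactant at its lowest located minimum.

On the barriers themselves, the blind forecast that the barriers would rise in the order the fluoro member, the bromo member, the difluoromethyl member, the methoxycarbonyl member and the acetyl member does not hold: in rising order of the barrier in electronic energy above the reactant at its lowest located minimum at ωB97M-V/def2-TZVP//B3LYP-D3(BJ)/def2-SVP in the gas phase: the fluoro member, 24.0 kcal/mol; the bromo member, 26.3 kcal/mol; the methoxycarbonyl member, 27.5 kcal/mol, and the acetyl member, 28.2 kcal/mol, about the same; the difluoromethyl member, 29.3 kcal/mol. The members spread over a range of 5.3 kcal/mol between the lowest and the highest value of the barrier in electronic energy above the reactant at its lowest located minimum at ωB97M-V/def2-TZVP//B3LYP-D3(BJ)/def2-SVP in the gas phase in the series.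

The next quantity compares the two sides of the step. In the calculation, in rising order of the reaction energy in electronic energy between the separate, relaxed molecules of the two sides at ωB97M-V/def2-TZVP//B3LYP-D3(BJ)/def2-SVP in the gas phase: the methoxycarbonyl member, -4.1 kcal/mol, and the fluoro member, -3.8 kcal/mol, about the same; the bromo member, -1.6 kcal/mol, and the difluoromethyl member, -1.5 kcal/mol, about the same; the acetyl member, 0.0 kcal/mol.

Does the reaction energy go along with the barrier here?

Among the five members, in five of the seven pairs that differ in both, the lower barrier in electronic energy above the reactant at its lowest located minimum at ωB97M-V/def2-TZVP//B3LYP-D3(BJ)/def2-SVP in the gas phase goes with the lower reaction energy between the separate, relaxed molecules of the two sides, in the other two with the higher: the two do not go one way together; in two further pairs the barrier differs though the reaction energy does not.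

The remaining quantity concerns the bond that breaks. The bond orders are of Wiberg's kind, in the IAO basis, at B3LYP-D3(BJ)/def2-SVP.

With a halogen on C7, C5-C4 has covered 58% of the way to its product bond order at the transition state of the bromo member, and C5-C4 has covered 57% of the way to its product bond order at the transition state of the fluoro member. With a carbonyl carbon on C7, C5-C4 has covered 55% of the way to its product bond order at the transition state of the methoxycarbonyl member, and C5-C4 has covered 56% of the way to its product bond order at the transition state of the acetyl member. With the saturated carbon on C7, C5-C4 has covered 55% of the way to its product bond order at the transition state of the difluoromethyl member. The transition state is central in all five members.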